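`COC(=O)C[C:4]#[N+:2][S-:1].C[Se][CH:5]=[CH2:9]>>COC(=O)C[C:4]1=[N:2][S:1][CH2:9][C@H:5]1[Se]C`

`Fc1ccccc1[C:4]#[N+:2][S-:1].C[Se][CH:5]=[CH2:9]>>C[Se][C@H:5]1[C:4](c2ccccc2F)=[N:2][S:1][CH2:9]1`

Each of the two reactions drawn here, read from left to right, is a 1,3-dipolar cycloaddition of a nitrile sulfide to an alkene.

The (methoxycarbonyl)methyl member and the 2-fluorophenyl member share one alkene and the same three dipole atoms. The double bond of the alkene joins C5 to C9. C9 is a terminal methylene, and C5 carries one hydrogen and a methylselanyl group. The partner in each member is a nitrile sulfide, a chain of C4, N2 and S1 with a triple bond between C4 and N2, a formal positive charge on N2 and a formal negative charge on S1. Two bonds form in both members, C4-C5 and S1-C9, and no bond is drawn as breaking. C5-C9 drops to a single bond, and C4-N2, drawn triple in the nitrile sulfide, is drawn double in the product. The one group that is changed stands directly on C4, an atom of the new C4-C5 bond. In the (methoxycarbonyl)methyl member it is a methylene carbon that bears a methyl ester. In the 2-fluorophenyl member it is a benzene ring bonded to C4 through one ring carbon, with fluorine on the neighbouring ring carbon. Each product holds a five-membered ring of one sulfur, one nitrogen and three carbons, in which sulfur and nitrogen are bonded to each other.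

Every barrier below is an electronic energy at B3LYP-D3(BJ)/def2-SVP; both media use one set of geometries, optimised in the gas phase; a gap is called only where it is larger than 1.0 kcal/mol; both members' barriers are counted from the separated molecules.

In the gas phase one finds a barrier of 2.0 kcal/mol for the (methoxycarbonyl)methyl member and of 4.8 kcal/mol for the 2-fluorophenyl member: the two lie 2.8 kcal/mol apart, and the (methoxycarbonyl)methyl member has the lower barrier.

In a conductor-like polarizable continuum model of toluene, the (methoxycarbonyl)methyl member has a barrier of 4.6 kcal/mol and the 2-fluorophenyl member one of 6.4 kcal/mol; the gap is 1.8 kcal/mol, and the lower barrier is the (methoxycarbonyl)methyl member's.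

Set against the gas phase, the conductor-like model of toluene moves the (methoxycarbonyl)methyl member's barrier by +2.6 kcal/mol and the 2-fluorophenyl member's by +1.6 kcal/mol; the 2-fluorophenyl member's barrier less the (methoxycarbonyl)methyl member's makes a gap of +2.8 kcal/mol before the change and of +1.8 kcal/mol after, a move of 1.0 kcal/mol.

Among 522 counted pairs that 364 reactions of the class form, barriers move by 1.5 kcal/mol in the median, gaps by 0.3 kcal/mol, each taken without its sign; in eight of ten pairs the gap moves by 0.6 kcal/mol at most; of the 284 pairs whose gap is called in the gas phase, the order in the conductor-like model of toluene is the same in 258, the reverse in none and too close to call in 26; the count takes in this pair too.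

If a further pair of this class is in question, the gap in the conductor-like model of toluene is usually found within 0.6 kcal/mol of the gap in the gas phase; a barrier by itself moves by 1.5 kcal/mol in the median, at least twice as far as a gap (0.3 kcal/mol); what is counted is what the change of medium does to a pair's gap, not the error of the continuum model.

This pair's own move of the gap, 1.0 kcal/mol, lies beyond the 0.6 kcal/mol that covers eight cases of ten; the (methoxycarbonyl)methyl member has the lower barrier in the gas phase and in the conductor-like model of toluene alike: the order holds.

How often such an estimate holds was counted on some computed cases of the class; for further cases it may hold less often.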